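Question: how far along its path does the saddle point of this step lie, and where does that place the step among those of its class?

The answer starts at the reactant end of the path, before any bond has started to change. The reaction as drawn is `Fc1ccc([C:3]#[N+:1][S-:2])cc1.CC(C)(C)[C:6]#[CH:4]>>CC(C)(C)[c:6]1[s:2][n:1][c:3](-c2ccc(F)cc2)[cH:4]1`. As drawn, from left to right, this step is a 1,3-dipolar cycloaddition of a nitrile sulfide to an alkyne.

At the reactant end there are two separate molecules. The nitrile sulfide is a chain of three atoms, C3, N1 and S2, with a triple bond between C3 and N1 and a single bond between N1 and S2. N1 carries a formal positive charge and S2 a formal negative charge. C3 bears a phenyl ring, and that ring has a fluorine atom at the position opposite its link to C3. The alkyne has a triple bond between C4 and C6. It is a terminal alkyne: C4 bears a hydrogen atom, and C6 bears a tert-butyl group, whose central carbon holds three methyl groups and no hydrogen.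

Two bonds form. C3-C4 is a new bond from the aryl-bearing carbon of the nitrile sulfide to the hydrogen-bearing carbon of the alkyne. S2-C6 is a new bond from the sulfur to the carbon that carries the tert-butyl group. Each new bond starts at one terminal atom of the three-atom chain and ends at one alkyne carbon, so the two molecules close into one ring.

The product is an isothiazole, a five-membered ring. Walking round it, S2 is bonded to N1, N1 to C3, C3 to C4, C4 to C6, and C6 back to S2. The triple bond C3-N1 of the reactant is a ring bond in the product, and the triple bond C4-C6 is a ring bond there as well. The nitrogen-sulfur bond stays in place as a ring bond.

The groups stay on the atoms that bore them. The fluorophenyl ring stands on C3, next to N1 and C4. The tert-butyl group stands on C6, next to S2 and C4. C4 keeps its hydrogen and lies between the two substituted carbons, while S2 and N1 bear no group.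

Energies are electronic, at B3LYP-D3(BJ)/def2-SVP in the gas phase, counted from the complex of the two partners; how far a bond has come means the share made of its change in Wiberg bond order between the path's two ends. The barrier comes to 14.1 kcal/mol, the reaction energy to -73.6 kcal/mol. The saddle point has C3-C4 at 2.25 Å (bond order 0.25) and S2-C6 at 2.92 Å (bond order 0.18). The 205 steps of its class, computed alike, have a median of 18% for how far the two forming bonds have come at the saddle point, and eight of ten lie between 16% and 20%; here it is 18% on the mean: this step lies inside that span. These steps split at their median reaction energy, -75.4 kcal/mol: the more downhill half has its saddle points at a median of 17%, the other half at 19%: in this class the bonds have come less far at the saddle points of the more downhill steps; this step is of the less downhill half. The 87 classes computed alike, cut in three by their median reaction energies: in the most downhill third (-107.9 kcal/mol to -31.5 kcal/mol) the classes' saddle points lie at a median of 27%, in the middle third at 39%, in the third at the uphill end (-9.5 kcal/mol to +39.7 kcal/mol) at 51%; this step's class, at -75.4 kcal/mol, is of the first third; for related steps textbooks know this direction, the more downhill the earlier the saddle point, as the Hammond postulate. On a next step of this step's class allow for 2 points to either side of the class's median: eight of ten or more of its steps lie within that; less far the more downhill that next step is.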